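`Cl[C:6]1=[CH:3]C[CH:7]=[CH:8]1.C/[N:1]=[CH:2]/c1ccoc1`

What is the barrier of this step, and how does its value move with the kind of energy and the level of theory quoted?

The imine carbon C2 carries a furan ring and the imine nitrogen N1 carries a methyl group. In the five-membered ring of the other partner, chlorine sits on C6, which is bonded to C3 and C8. A methylene group links C3 and C7, the two ends of the diene. The reaction as drawn is `Cl[C:6]1=[CH:3]C[CH:7]=[CH:8]1.C/[N:1]=[CH:2]/c1ccoc1>>C[N:1]1[C@@H:7]2C[C@@H:3]([C:6](Cl)=[CH:8]2)[C@@H:2]1c1ccoc1`.

As drawn, from left to right, this step is a hetero-Diels-Alder reaction of a diene with a heterodienophile.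

C3-C2 forms and C7-N1 forms. C2-N1 drops to a single bond, as do C3-C6 and C8-C7, while C6-C8 rises to a double bond. At the transition state the reacting atoms form a ring of six atoms, in the exo arrangement.

From the structures one would expect the five-membered ring to hold the diene ready for reaction and to keep the barrier low. The forecaster reasoned that chlorine on C6 should have a small net effect on the barrier. It judged the neutral imine a poor electronic match for the diene. The forecaster concluded that the barrier should stand above that of a simple alkene with such a diene. The forecaster reasoned that trading two pi bonds for two sigma bonds should release energy. It expected the imine's lost conjugation to the furan to offset part of that gain. It also expected the new carbon-nitrogen sigma bond to bring a smaller gain than a carbon-carbon one.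

What follows is electronic energy at ωB97M-V/def2-TZVP on geometries from B3LYP-D3(BJ)/def2-SVP in the gas phase, with each barrier counted from the separated molecules, wherever nothing else is named.

The climb to the saddle point comes out as a 22.9 kcal/mol barrier in electronic energy above the separated molecules at ωB97M-V/def2-TZVP//B3LYP-D3(BJ)/def2-SVP in the gas phase.

The blind forecast of 27.0 kcal/mol for the barrier in electronic energy above the separated molecules at ωB97M-V/def2-TZVP//B3LYP-D3(BJ)/def2-SVP in the gas phase turned out 4.1 kcal/mol too high.

The first correction brings a 24.9 kcal/mol barrier in electronic energy with zero-point energy above the separated molecules at ωB97M-V/def2-TZVP//B3LYP-D3(BJ)/def2-SVP in the gas phase. Enthalpy gives a 24.1 kcal/mol barrier in enthalpy above the separated molecules at ωB97M-V/def2-TZVP//B3LYP-D3(BJ)/def2-SVP in the gas phase. Free energy comes next, with a 38.5 kcal/mol barrier in free energy (harmonic, 1 atm) above the separated molecules at ωB97M-V/def2-TZVP//B3LYP-D3(BJ)/def2-SVP in the gas phase. The change of standard state brings a 36.6 kcal/mol barrier in free energy (harmonic, 1 M) above the separated molecules at ωB97M-V/def2-TZVP//B3LYP-D3(BJ)/def2-SVP in the gas phase.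

The treatment of low modes after Grimme gives each vibration an entropy between that of a harmonic oscillator and that of a free rotor, closer to the rotor the softer the vibration, while zero-point energy and enthalpy stay harmonic. With this treatment the step shows a 39.2 kcal/mol barrier in free energy (low modes after Grimme, 1 atm) above the separated molecules at ωB97M-V/def2-TZVP//B3LYP-D3(BJ)/def2-SVP in the gas phase. The same treatment at the other standard state gives a 37.3 kcal/mol barrier in free energy (low modes after Grimme, 1 M) above the separated molecules at ωB97M-V/def2-TZVP//B3LYP-D3(BJ)/def2-SVP in the gas phase.

The method is the last thing to vary.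

Level after level on the same structures (the saddle point and the minima on both sides, from B3LYP-D3(BJ)/def2-SVP), the barrier in electronic energy above the separated molecules in the gas phase reads 18.1 kcal/mol at B3LYP-D3(BJ)/def2-SVP, 15.0 kcal/mol at PBE0-D3(BJ)/def2-SVP, 23.2 kcal/mol at ωB97X-D/6-311+G(d,p) and 22.9 kcal/mol at ωB97M-V/def2-TZVP.

Two methods can then be compared directly with the one that made the geometries. Set against B3LYP-D3(BJ)/def2-SVP, PBE0-D3(BJ)/def2-SVP//B3LYP-D3(BJ)/def2-SVP lowers the barrier, counted from the separated molecules, by 3.1 kcal/mol; both barriers are in electronic energy in the gas phase. Set against B3LYP-D3(BJ)/def2-SVP, ωB97X-D/6-311+G(d,p)//B3LYP-D3(BJ)/def2-SVP raises the barrier, counted from the separated molecules, by 5.1 kcal/mol; both barriers are in electronic energy in the gas phase.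

The path ends with a reaction energy of -8.6 kcal/mol in electronic energy between the minima at the two ends of the path at B3LYP-D3(BJ)/def2-SVP in the gas phase. The same minima show a reaction energy of -12.9 kcal/mol in electronic energy between the minima at the two ends of the path at ωB97M-V/def2-TZVP//B3LYP-D3(BJ)/def2-SVP in the gas phase. The two sides also have a reaction energy of -17.5 kcal/mol in electronic energy between the separate, relaxed molecules of the two sides at ωB97M-V/def2-TZVP//B3LYP-D3(BJ)/def2-SVP in the gas phase.

The blind forecast of -22.0 kcal/mol for the reaction energy in electronic energy between the separate, relaxed molecules of the two sides at ωB97M-V/def2-TZVP//B3LYP-D3(BJ)/def2-SVP in the gas phase turned out 4.5 kcal/mol too low.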